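`C[C:5](=[O:2])/[CH:6]=[CH:3]\[O:4][CH:7]=O>>C/[C:5]([O:2][CH:7]=O)=[CH:6]/[CH:3]=[O:4]`

`C[C:5](=[O:2])/[CH:6]=[CH:3]\[O:4][C:7](=O)c1ccccn1>>C/[C:5]([O:2][C:7](=O)c1ccccn1)=[CH:6]/[CH:3]=[O:4]`

The pair shown is made of two reactions of a single class: from left to right as drawn, a 1,5-shift of an acyl group between the two oxygens of an enol ester of a 1,3-dicarbonyl compound each time.

The hydrogen member and the 2-pyridyl member share one chain of five atoms, O2, C5, C6, C3 and O4, with a methyl group on C5, and in both C7 bears a doubly bonded oxygen. On the left-hand side of each reaction stands an enol ester: O2 is the carbonyl oxygen of a ketone at C5, C6 and C3 form the alkene, and O4 on C3 carries the acyl carbon C7. On the right-hand side stands an isomeric enol ester: C3 and O4 form an aldehyde, C5 and C6 form the alkene, and O2 on C5 carries C7. The right-hand side has the O2-C7 bond, which the left-hand side lacks, and the O4-C7 bond is lost. C5-C6 rises to a double bond, C3-O4 rises to a double bond, O2-C5 drops to a single bond and C6-C3 drops to a single bond. The one group changed is the group on C7: a hydrogen atom in the hydrogen member, and in the 2-pyridyl member a 2-pyridyl group, bound through the ring carbon next to the ring nitrogen. C7 is itself an atom whose bonds change, and the group stands directly on it on both sides of each reaction.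

The four reaction energies are electronic energies, computed for the gas phase; a reaction energy is, for both members, the difference between the reactant and the product, each at its lowest located minimum, left-hand side subtracted from right-hand side; structures are not part of the comparison: reactants and products are those optimised at B3LYP-D3(BJ)/def2-SVP for both levels; two reaction energies within 1.0 kcal/mol of each other are too close to call; otherwise the more negative one is named as the lower.

For the reaction energy at B3LYP/def2-SVP the calculation returns 2.9 kcal/mol for the hydrogen member and 3.8 kcal/mol for the 2-pyridyl member; the two differ by 0.9 kcal/mol: too close to call.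

At B3LYP-D3(BJ)/def2-SVP the hydrogen member shows a reaction energy of 2.7 kcal/mol, the 2-pyridyl member one of 3.9 kcal/mol; the difference comes to 1.2 kcal/mol, and the lower value belongs to the hydrogen member.

Run the 2-pyridyl member's reaction forwards and the hydrogen member's backwards, on paper: the energy of that exchange is the 2-pyridyl member's reaction energy less the hydrogen member's.

The step from B3LYP/def2-SVP to B3LYP-D3(BJ)/def2-SVP changes the reaction energy of the hydrogen member by -0.2 kcal/mol and that of the 2-pyridyl member by +0.1 kcal/mol; the difference was +0.9 kcal/mol and becomes +1.2 kcal/mol: a change of 0.3 kcal/mol.

For 311 pairs from 235 reactions of the class, 0.3 kcal/mol is the median size of a difference's change, 0.6 kcal/mol that of a reaction energy's shift; in eight pairs out of ten the change is 1.0 kcal/mol or less; a lower member can be named at B3LYP/def2-SVP in 104 pairs: at B3LYP-D3(BJ)/def2-SVP the same member is lower in 61, the other in 2, and the call is too close in 41; this pair was itself counted.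

Looking ahead to the next pair of this class, estimate the difference at B3LYP-D3(BJ)/def2-SVP by the one at B3LYP/def2-SVP; eight times out of ten the two lie within 1.0 kcal/mol; in 61 of the 104 ranked pairs the lower member stays the same; the 0.3 kcal/mol of a difference compares with 0.6 kcal/mol for a reaction energy on its own: at least double; whether either level is right in itself, these counts do not say.

Carried over unchanged, this pair's difference would be off by 0.3 kcal/mol, within the 1.0 kcal/mol allowed; and a ranking is possible at B3LYP-D3(BJ)/def2-SVP (the hydrogen member lower) but not at B3LYP/def2-SVP.

How often such an estimate holds was counted on some computed cases of the class; for further cases it may hold less often.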